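The problem as set concerns the rearrangement `[H]/N=[CH:9]/[NH:5][C:2](N)=[O:8]>>[H]/N=[CH:9]/[O:8][C+:2](N)[NH-:5]`, in which the formimidoyl carbon C9 changes its partner within one molecule. How high is the barrier above the reactant, and what are the O8-C9 and N5-C9 distances at the transition state? The answer is wanted in the following convention. Bond orders (Wiberg, IAO basis) and IAO charges are ours, at B3LYP-D3(BJ)/def2-SVP on the geometries of the data set of Grambow, Pattanaik and Green, as is any energy named at that level. The saddle point and the energies at B97-D3/def2-mSVP are that set's own: electronic energies with zero-point energy in the gas phase, each side as the set optimised it. The set checked that the motion of the imaginary mode fits the bonds that change, and it reports no path followed down from the saddle point.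

The solution begins with the drawn structures. In the reactant C9 is bonded to N5, and N5 is bonded to C2, which carries the carbonyl oxygen O8. In the product C9 is bonded to O8. Between the two pictures O8-C9 forms and N5-C9 breaks. The reacting atoms C9, N5, C2 and O8 make up a ring of four atoms at the transition state.

What would one expect from the structures alone? The forecaster reasoned that the oxygen lone pair could attack the empty antibonding orbital of the imine at C9, which should make the shift easier than that of a saturated alkyl group. It reasoned that the narrow bite of the unit made of N5, C2 and O8 would keep C9 from bonding well to both atoms at once. The forecaster judged a neutral imine to be a weak electrophile and expected an energy cost for reaching the product, so its barrier guess should sit in the middle of its range for such shifts. For the geometry the forecaster expected N5-C9 to be clearly stretched and O8-C9 to be partly formed, with the forming bond guessed the longer of the two.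

For the height of the step, the calculation gives a barrier above the reactant that comes to 56.3 kcal/mol. On this energy: the blind forecast of 43.0 kcal/mol for the barrier came out 13.3 kcal/mol too low. The two sides differ by a 29.5 kcal/mol reaction energy. The way back has a reverse barrier above the product that comes to 26.8 kcal/mol.

The remaining question is the geometry of the four-atom ring. The optimised saddle point has O8-C9 at 1.77 Å and N5-C9 at 1.89 Å at the transition state. The forecast of 1.85 Å for O8-C9 came out 0.08 Å too long, which counts as a hit. As for the breaking bond, the forecast of 1.75 Å for N5-C9 came out 0.14 Å too short, which counts as a hit. However, the guess that the forming bond would be the longer of the two did not hold, as O8-C9 is the shorter at the transition state. The bond orders there show O8-C9 with a bond order of 0.50 and N5-C9 with a bond order of 0.46.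

Answer: a barrier of 56.3 kcal/mol above the reactant at B97-D3/def2-mSVP; O8-C9 at 1.77 Å and N5-C9 at 1.89 Å at the transition state.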